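`FC(F)(F)[C:8]#[N+:1][O-:2].CCN(C)[C:4]#[N:3]`

What sits at the reacting atoms? A trifluoromethyl group sits on C8 of the nitrile oxide, and an amino nitrogen bearing an ethyl and a methyl group sits on C4 of the cyano compound: `FC(F)(F)[C:8]#[N+:1][O-:2].CCN(C)[C:4]#[N:3]>>CCN(C)[c:4]1[o:2][n:1][c:8](C(F)(F)F)[n:3]1`.

The step drawn here, read from left to right, is a 1,3-dipolar cycloaddition of a nitrile oxide to a cyano group.

What does each molecule bring? The nitrile oxide `[O-:2][N+:1]#[C:8]C(F)(F)F` brings the chain C8, N1, O2, with a formal positive charge on N1 and a formal negative charge on O2. The cyano compound `CCN(C)[C:4]#[N:3]` brings the triple bond N3-C4, and N3 is a terminal nitrogen with no substituent.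

Which bonds change? Two bonds form: C8-N3 forms between the carbon of the nitrile oxide and the nitrogen of the cyano group, and O2-C4 forms between the oxygen of the nitrile oxide and the cyano carbon. C8-N1 and N3-C4 are triple bonds in the reactants and ring bonds in the product.

What does the product hold? In `CCN(C)[c:4]1[n:3][c:8](C(F)(F)F)[n:1][o:2]1` the ring has five atoms, O2 and N3 are both bonded to C4, N1 and N3 are both bonded to C8, and the formal charges on N1 and O2 are gone.

As its zero a barrier has the separated molecules; nothing was optimised in a solvent model: the gas-phase geometries are kept, and the energy in such a model is computed on them as they are; one level serves throughout, B3LYP-D3(BJ)/def2-SVP, and the energies are electronic. From the gas phase to a conductor-like polarizable continuum model of acetonitrile this step's barrier goes from 6.7 kcal/mol to 10.3 kcal/mol; the shift with the change of medium is +3.6 kcal/mol. With 66 steps of this class counted, the shift of the barrier has +3.7 kcal/mol as its median and +2.7 kcal/mol to +5.1 kcal/mol as the span of eight in ten; this step, itself counted, lies within that span. When a further step of the class is taken up, the barrier in the conductor-like model of acetonitrile is estimated as the one in the gas phase plus 3.7 kcal/mol; the margin that goes with the estimate is 1.4 kcal/mol, the farthest that the span runs from its median; the margin tells how well the one medium's barrier can stand in for the other's, nothing on the continuum model's accuracy. On the present step 6.7 kcal/mol plus 3.7 kcal/mol comes out at 10.4 kcal/mol; in the conductor-like model of acetonitrile the calculation finds 10.3 kcal/mol, so that 0.1 kcal/mol lies between the two, inside the margin; had nothing been added, 3.6 kcal/mol would lie between the two.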